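Start with what hangs on the reacting atoms in `CCC[S:4][O:3][CH2:5][C:1]#[CH:6]>>CCC[S@:4]([CH:6]=[C:1]=[CH2:5])=[O:3]`. On the left side, a propyl group sits on S4, and S4 is bonded to O3. O3 sits on the methylene carbon C5, and C5 is bonded to C1 of a terminal alkyne. C6, the end of that alkyne, carries one hydrogen. On the right side, S4 holds the propyl group, O3 and C6, while C6, C1 and C5 make up an allene. Reading across the arrow, C6-S4 forms and C5-O3 breaks. O3-S4 rises to a double bond, C1-C5 rises to a double bond, and C6-C1 goes from triple to double. At the transition state the reacting atoms S4, O3, C5, C1 and C6 form a ring of five atoms. The step drawn here, read from left to right, is a [2,3]-sigmatropic rearrangement of a propargylic sulfenate to an allenyl sulfoxide.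

The forecaster reasoned that an organised cyclic transition state should ask for little reorganisation of bonds. It expected the propyl group to make the lone pair on S4 a little more available, and it expected the open end at C6 to add no penalty. The forecaster concluded that such a step should pass readily. For the end point, the forecaster reasoned that the new strong bond between sulfur and oxygen would be the main gain. It expected the allene to cost energy, but it expected that cost to eat up only part of the gain. The forecaster concluded that the sulfoxide should lie below the sulfenate.

Now the height of the climb. Energies are given in electronic energy at ωB97M-V/def2-TZVP//B3LYP-D3(BJ)/def2-SVP in the gas phase, unless something else is named, and a barrier is counted from the reactant at its lowest located minimum. The calculation arrives at a barrier in electronic energy above the reactant at its lowest located minimum at ωB97M-V/def2-TZVP//B3LYP-D3(BJ)/def2-SVP in the gas phase that comes to 22.5 kcal/mol. The blind forecast of 17.0 kcal/mol for the barrier in electronic energy above the reactant at its lowest located minimum at ωB97M-V/def2-TZVP//B3LYP-D3(BJ)/def2-SVP in the gas phase lies 5.5 kcal/mol under the calculated value.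

That figure is the bare electronic one, so the other kinds of energy come next. Zero-point energy is the vibration that a molecule keeps even in its lowest state. With that term included, the climb stands at a barrier in electronic energy with zero-point energy above the reactant at its lowest located minimum at ωB97M-V/def2-TZVP//B3LYP-D3(BJ)/def2-SVP in the gas phase that comes to 21.2 kcal/mol. Enthalpy is the next kind, with a barrier in enthalpy above the reactant at its lowest located minimum at ωB97M-V/def2-TZVP//B3LYP-D3(BJ)/def2-SVP in the gas phase that comes to 20.8 kcal/mol. For free energy, the calculation has a barrier in free energy (harmonic, 1 atm) above the reactant at its lowest located minimum at ωB97M-V/def2-TZVP//B3LYP-D3(BJ)/def2-SVP in the gas phase that comes to 22.2 kcal/mol. With the low modes handled apart, the figure is a barrier in free energy (low modes after Grimme, 1 atm) above the reactant at its lowest located minimum at ωB97M-V/def2-TZVP//B3LYP-D3(BJ)/def2-SVP in the gas phase that comes to 21.6 kcal/mol. The standard state comes next, with a barrier in free energy (harmonic, 1 M) above the reactant at its lowest located minimum at ωB97M-V/def2-TZVP//B3LYP-D3(BJ)/def2-SVP in the gas phase that comes to 22.2 kcal/mol and a barrier in free energy (low modes after Grimme, 1 M) above the reactant at its lowest located minimum at ωB97M-V/def2-TZVP//B3LYP-D3(BJ)/def2-SVP in the gas phase that comes to 21.6 kcal/mol.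

Where does the count of the barrier start? The path itself offers a starting point of its own, with a barrier in electronic energy above the minimum at the reactant end of the path at ωB97M-V/def2-TZVP//B3LYP-D3(BJ)/def2-SVP in the gas phase that comes to 22.5 kcal/mol.

Last comes where the step leads. The path closes with a -4.2 kcal/mol reaction energy in electronic energy between the minima at the two ends of the path at ωB97M-V/def2-TZVP//B3LYP-D3(BJ)/def2-SVP in the gas phase. The same two ends show a 4.7 kcal/mol reaction energy in electronic energy between the minima at the two ends of the path at B3LYP-D3(BJ)/def2-SVP in the gas phase. The two sides show a -4.8 kcal/mol reaction energy in electronic energy between the separate, relaxed molecules of the two sides at ωB97M-V/def2-TZVP//B3LYP-D3(BJ)/def2-SVP in the gas phase. The blind forecast of -22.0 kcal/mol for the reaction energy in electronic energy between the separate, relaxed molecules of the two sides at ωB97M-V/def2-TZVP//B3LYP-D3(BJ)/def2-SVP in the gas phase lies 17.2 kcal/mol under the calculated value.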